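The bonds at stake in `C[N:6]1[C:9](=[O:4])[C:7](=O)[C:5](Cl)=[C:3]1c1ccc([N+](=O)[O-])cc1>>C/[N:6]=[C:3](\c1ccc([N+](=O)[O-])cc1)[C:5](Cl)=[C:7]=O.[C-:9]#[O+:4]` are two ring bonds at one carbon: N6-C9 breaks and C9-C7 breaks, and no pair of atoms becomes newly bonded. The reactant is a five-membered ring of one nitrogen and four carbons, and its two carbonyl groups stand on neighbouring ring atoms. C9 is the amide carbonyl carbon, double-bonded to O4 and joined to N6 on one side and to C7 on the other. C7 is the ketone carbonyl carbon, and its other ring neighbour is C5. C5 carries a chlorine atom and is double-bonded to C3, which carries a para-nitrophenyl group and closes the ring at N6. N6 carries a methyl group. With both of its ring bonds gone, C9 leaves with O4 as carbon monoxide, and C9-O4 rises to a triple bond. What remains is an open chain. N6-C3 rises to a double bond, and N6 is now an imine nitrogen. C5-C3 drops to a single bond. C7-C5 rises to a double bond, and C7, double-bonded to C5 and to its oxygen, is now a ketene carbon.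

We have computed 37 reactions of this reaction's class ourselves and counted them into a card (a summary in numbers, counted over reactions of one class); as drawn, each of them is a loss of carbon monoxide from a pyrrole-2,3-dione to an imidoylketene; they all start from a 1-methylpyrrole-2,3-dione with an aryl or hetaryl group at position 5 and hydrogen, a methyl group or chlorine at position 4. The level is ωB97M-V/def2-TZVP//B3LYP-D3(BJ)/def2-SVP in the gas phase, the energies are electronic, and a barrier counts from the minimum at the reactant end of the path. Half of the card's barriers lie under 47.3 kcal/mol, half over it; the middle eight tenths reach from 43.7 kcal/mol to 47.9 kcal/mol. Tried on its own members, each left out in turn, the median of the others misses the calculated barrier by 0.9 kcal/mol on the mean; 86% of these estimates lie within two kcal/mol. Made without this reaction, the estimate is 47.3 kcal/mol. Calculated, this reaction's barrier is 46.6 kcal/mol. The range of eight in ten of the card's barriers has this one inside it. The estimate is 0.7 kcal/mol too high; this miss is smaller than the card's mean error, 0.9 kcal/mol. At the saddle point, N6-C9 spans 2.08 Å to 2.16 Å over the card's middle eight tenths, is estimated at 2.11 Å and calculated at 2.17 Å; C9-C7 spans 2.27 Å to 2.31 Å over the card's middle eight tenths, is estimated at 2.30 Å and calculated at 2.29 Å.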